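`CC(=O)/[CH:9]=[CH:7]/[CH:1]=[CH:6]/C.C[N:3]=[O:4]>>CC(=O)[C@H:9]1[CH:7]=[CH:1][C@@H:6](C)[O:4][N:3]1C`

`C/[CH:6]=[CH:1]/[CH:7]=[CH:9]/C=O.C[N:3]=[O:4]>>C[C@@H:6]1[CH:1]=[CH:7][C@H:9](C=O)[N:3](C)[O:4]1`

One class holds both reactions shown: taken from left to right as drawn, either one is a hetero-Diels-Alder reaction of a diene with a heterodienophile.

The acetyl member and the formyl member differ at a single position: C9 bears an acetyl group in the acetyl member and a formyl group in the formyl member. The left-hand side of each reaction holds two molecules. One is an open chain with the double bonds C9-C7 and C1-C6 joined through C7-C1, with a methyl group on C6 and the varied group on C9. The other, the same in both reactions, is nitrosomethane, with its double bond N3-O4 and a methyl group on N3. The right-hand side holds one molecule, a six-membered ring of C9, C7, C1, C6, O4 and N3, drawn with a defined configuration at C9 and at C6. Two bonds are new on that side: C9-N3 forms, and C6-O4 forms. C9-C7 drops to a single bond, as does C1-C6, and N3-O4 drops to a single bond. C7-C1 rises to a double bond. The varied group stands on C9 on both sides of the arrow, on an atom whose bonds change.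

Only the kind of energy changes; level and medium stay B3LYP-D3(BJ)/def2-SVP and the gas phase; lower means further towards the negative; at 1.0 kcal/mol or less apart, two reaction energies are too close to call; one definition serves both members: right-hand side less left-hand side, taken between the separate, relaxed molecules of the two sides; neither kind of energy has structures of its own: structures and harmonic frequencies are those of B3LYP-D3(BJ)/def2-SVP; a molecule's zero-point-corrected energy takes in, beside the electronic energy, the energy that its harmonic vibrations keep at absolute zero. In electronic energy the acetyl member shows a reaction energy of -30.1 kcal/mol, the formyl member one of -28.6 kcal/mol; the two differ by 1.5 kcal/mol, with the acetyl member the lower. For the reaction energy in the zero-point-corrected energy the calculation returns -24.9 kcal/mol for the acetyl member and -23.5 kcal/mol for the formyl member: a difference of 1.4 kcal/mol, and the acetyl member lies lower. The difference, the formyl member's reaction energy less the acetyl member's, is itself a reaction energy: that of a formal exchange, the formyl member's reaction run forwards and the acetyl member's run backwards. The shifts from electronic energy to the zero-point-corrected energy are +5.2 kcal/mol (the acetyl member) and +5.1 kcal/mol (the formyl member); the difference between the two changes by 0.1 kcal/mol, from +1.5 kcal/mol to +1.4 kcal/mol. Within the class (479 counted pairs from 470 reactions), the median shift of a reaction energy is 5.2 kcal/mol in size, the median change of a difference 0.2 kcal/mol; eight in ten differences change by 0.4 kcal/mol or less; a lower member is named in electronic energy in 337 pairs; in the zero-point-corrected energy that member stays lower in 329, gives way in none, and the call is too close in 8; this pair is part of that count. On a further pair from this class, no correction is applied: the difference in electronic energy is taken over in the zero-point-corrected energy, and eight times out of ten that misses by 0.4 kcal/mol or less; of the 337 ranked pairs the ranking survives in 329; for a single reaction energy the median shift is 5.2 kcal/mol, two times the difference's 0.2 kcal/mol or more; what is measured is the change of the kind of energy, not the error of the harmonic treatment. Carried over unchanged, this pair's difference would be off by 0.1 kcal/mol, within the 0.4 kcal/mol allowed; in electronic energy as in the zero-point-corrected energy, the lower reaction energy belongs to the acetyl member.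

How often such an estimate holds was counted on some computed cases of the class; for further cases it may hold less often.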